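`Cc1cn(C)[n:5][cH:9]1`

Two bonds to deal with. N5-H9 forms. C9-H9 breaks. That is the whole list, and I commit to it.

I start from the structures. The reactant is `Cc1cn(C)[n:5][cH:9]1`, a five-membered ring with two adjacent nitrogens. One nitrogen bears a methyl group. The other nitrogen is N5, and it bears nothing outside the ring. C9 is the ring neighbour of N5, and C9 holds H9. On its other side C9 is joined to the ring carbon that bears the second methyl group.

Now the product, `Cc1[cH+]n(C)[nH:5][c-:9]1`. The former H9 sits on N5. C9 has no hydrogen and is drawn with a negative formal charge. A positive formal charge is drawn on the ring carbon next to the methylated nitrogen. The ring itself stays closed, and both methyl groups stay where they were.

So one hydrogen moves from one ring atom to the atom next door. I count the reacting atoms: N5, C9, H9. N5 and C9 are already bonded, so these three atoms form a three-membered ring at the transition state.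

My questions, kept open. How high is the barrier? Where on the path does the transition state lie? How do the two bond changes stand relative to one another there? Does the path have one stage or several?

I need conventions before any number. For bonding, by bond order is meant the Wiberg bond order in the IAO basis. For energies, what follows is electronic energy at B3LYP-D3(BJ)/def2-SVP in the gas phase wherever nothing else is named, with each barrier counted from the minimum at the reactant end of the path.

I begin at the reactant end and look at H9. How close is it to N5 there, and what does C9 still hold of it? The calculation gives a point for this: at 2% of the stretch of the path in which the bonds change the electronic energy at B3LYP-D3(BJ)/def2-SVP in the gas phase is 47.8 kcal/mol above the minimum at the reactant end of the path, with N5-H9 at 1.63 Å (bond order 0.05), C9-H9 at 1.14 Å (0.89).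

Next I want the midpoints of the two changes. For the bond being made, N5-H9 reaches half of its change at 51% of the stretch of the path in which the bonds change. For the bond being given up, C9-H9 reaches half of its change at 48% of that stretch.

Now the top. Where is it? According to the calculation, the transition state comes at 55% of that stretch. As for its character, judged by how far the bond changes have come, the transition state is central. And the two bonds at that place? The calculation finds that at the transition state, C9-H9 and N5-H9 are about equally far along.

How high is it? The calculation gives a barrier of 82.2 kcal/mol in electronic energy above the minimum at the reactant end of the path at B3LYP-D3(BJ)/def2-SVP in the gas phase. A second treatment on the same geometry gives a barrier of 79.9 kcal/mol in electronic energy above the minimum at the reactant end of the path at ωB97M-V/def2-TZVP//B3LYP-D3(BJ)/def2-SVP in the gas phase.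

The number of stages is still open. On that, the path runs in one stage.

Last, the product end. I look at H9 again, now from the side of N5, and ask what remains between H9 and C9. The calculation shows that at 94% of the stretch of the path in which the bonds change the electronic energy at B3LYP-D3(BJ)/def2-SVP in the gas phase is 70.0 kcal/mol above the minimum at the reactant end of the path, with N5-H9 at 1.05 Å (bond order 0.82), C9-H9 at 1.71 Å (0.06).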